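`FC(F)(F)c1ccc([CH2:5]/[CH:3]=[CH:1]\[CH:7]=[CH:10]/[CH:6]=[CH2:8])cc1>>FC(F)(F)c1ccc(/[CH:5]=[CH:3]/[CH:1]=[CH:7]\[CH:10]=[CH:6]/[CH3:8])cc1`

`NC(=O)[CH2:5]/[CH:3]=[CH:1]\[CH:7]=[CH:10]/[CH:6]=[CH2:8]>>NC(=O)/[CH:5]=[CH:3]/[CH:1]=[CH:7]\[CH:10]=[CH:6]/[CH3:8]`

Read from left to right, both reactions drawn here are of one class: each is a [1,7]-sigmatropic hydrogen shift.

The 4-(trifluoromethyl)phenyl member and the carbamoyl member share the same working part: an open chain of seven carbons, running C5, C3, C1, C7, C10, C6, C8. C5 is the saturated carbon of the chain and carries two hydrogens, one of them H5. The chain has three double bonds, C3-C1, C7-C10 and C6-C8, and C8 is a methylene end. In both reactions H5-C5 breaks and H5-C8 forms, with H5 passing from one end of the chain to the other. C3-C1, C7-C10 and C6-C8 each drop to a single bond, while C5-C3, C1-C7 and C10-C6 each rise to a double bond.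

The one thing changed is the group on C5, and C5 is itself a reacting atom: it loses its bond to H5 and takes on a double bond to C3. In the 4-(trifluoromethyl)phenyl member that group is a benzene ring, joined to C5 through one ring carbon, with a trifluoromethyl group on the ring carbon opposite. In the carbamoyl member it is an amide group, joined to C5 through its carbonyl carbon, which also bears the oxygen and an amino nitrogen. The products are open chains of the same seven carbons: C8 ends as a methyl group holding the former H5, and C5 is a doubly bonded carbon that still carries its group.

Which barrier is the lower is said only for gaps over 1.0 kcal/mol; every barrier below is an electronic energy in the gas phase; each structure is the one optimised at B3LYP-D3(BJ)/def2-SVP, whatever the level of its energy; both members' barriers are counted from the reactant at its lowest located minimum. For the 4-(trifluoromethyl)phenyl member the barrier at B3LYP-D3(BJ)/def2-SVP is 18.1 kcal/mol, for the carbamoyl member it is 18.9 kcal/mol; the gap, 0.8 kcal/mol, is too close to call. At B3LYP-D3(BJ)/def2-TZVP, the 4-(trifluoromethyl)phenyl member has a barrier of 20.2 kcal/mol and the carbamoyl member one of 21.4 kcal/mol, a gap of 1.2 kcal/mol with the 4-(trifluoromethyl)phenyl member as the lower. The barriers move by +2.1 kcal/mol for the 4-(trifluoromethyl)phenyl member and by +2.5 kcal/mol for the carbamoyl member between B3LYP-D3(BJ)/def2-SVP and B3LYP-D3(BJ)/def2-TZVP; the gap, the carbamoyl member's barrier less the 4-(trifluoromethyl)phenyl member's, goes from +0.8 kcal/mol to +1.2 kcal/mol: a move of 0.4 kcal/mol. Taking the counted pairs of the class together, 164 pairs of 66 reactions, a gap moves by 0.2 kcal/mol in the median where a barrier moves by 2.1 kcal/mol (sizes alone), and by 0.4 kcal/mol or less in eight pairs of ten; where the gap is called at B3LYP-D3(BJ)/def2-SVP, in 102 pairs, the order holds at B3LYP-D3(BJ)/def2-TZVP in 89, turns in none and is too close to call in 13; this pair is among those counted. When a further pair of the class is taken up, carry the gap over from B3LYP-D3(BJ)/def2-SVP to B3LYP-D3(BJ)/def2-TZVP unchanged and allow 0.4 kcal/mol, which covers eight cases of ten; a single barrier is another matter: its median move, 2.1 kcal/mol, is at least twice the gap's, 0.2 kcal/mol; how true either level is lies outside these numbers. The gap of this pair moves by 0.4 kcal/mol, which lies within the 0.4 kcal/mol that covers eight cases of ten; at B3LYP-D3(BJ)/def2-SVP the two are too close to call; at B3LYP-D3(BJ)/def2-TZVP the 4-(trifluoromethyl)phenyl member has the lower barrier.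

How often such an estimate holds was counted on some computed cases of the class; for further cases it may hold less often.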